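A: Which bonds have to be made and broken in `C[O:3][C:9][CH2:7]c1cccnc1>>C[O:3]/[CH:9]=[CH:7]/c1cccnc1`?

B: H7-C9 is the new bond, and H7-C7 is the one that breaks. As drawn, from left to right, this step is a 1,2-shift of hydrogen in a singlet carbene.

Start with the left side. The reactant is a carbene whose carbene carbon is C9. As drawn, C9 has two neighbours: O3, which carries a methyl group, and C7. C9 bears no hydrogen. C7 is a methylene carbon that bears H7, a second hydrogen and a pyridine ring. The ring is joined through a carbon with one ring carbon between it and the ring nitrogen. C7-C9 is drawn as a single bond.

On the right side stands an enol ether. H7 has passed from C7 to C9, and C9 now bears the former H7, O3 and C7. C7 bears one hydrogen, the ring and C9. C7-C9 rises to a double bond. Across that double bond, the drawing places O3 and the pyridine ring trans to each other, and H7 trans to the hydrogen on C7.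

The comparison is of electronic energies in the gas phase; the geometries come from B3LYP-D3(BJ)/def2-SVP and stay the same at both levels; each reaction energy is taken between the reactant and the product, each at its lowest located minimum. For this step the calculation gives a reaction energy of -52.5 kcal/mol at M06-2X/def2-TZVP and of -49.4 kcal/mol at ωB97M-V/def2-TZVP: the reaction energy shifts by +3.1 kcal/mol. In this class, with 117 steps counted, the same change of level shifts the reaction energy by +2.5 kcal/mol in the median, by +1.8 kcal/mol to +3.1 kcal/mol in eight of ten; this step, one of those counted, lies at the upper end of that span. For a further step in this class, add 2.5 kcal/mol to the value at M06-2X/def2-TZVP, and the result estimates its reaction energy at ωB97M-V/def2-TZVP, with a margin of 0.7 kcal/mol, that span's farthest reach from its median; such a margin covers the move from one level to the other and says nothing of the error left at the second. This step by the rule: -52.5 kcal/mol plus 2.5 kcal/mol comes to -50.0 kcal/mol, where ωB97M-V/def2-TZVP gives -49.4 kcal/mol; the difference, 0.6 kcal/mol, is inside the margin.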